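Question: how high is the barrier for opening the bicycle `CC1(N)C2N=NC21N` to the five-membered ring `CC1(N)C=NN=C1N`, how long is the breaking bond at the saddle point, and where along the path does that saddle point lie?

The forecaster could see the two structures, the list of bonds that change, the method and the medium; it could see no energy, no distance and no bond order. The drawn structures say this. In `CC1(N)[CH:3]2[N:2]=[N:6][C:9]12N` a three-membered carbon ring and a four-membered ring share the edge C9-C3. The four-membered ring holds the two nitrogen atoms N2 and N6, joined by a double bond. C9 bears an amino group and C3 bears a hydrogen. The third carbon of the small ring bears a methyl group and a second amino group, and it keeps its four single bonds throughout. In the step C9-C3 breaks, so the two rings merge into one ring of five atoms. In the drawn product C9-N6 rises to a double bond, C3-N2 rises to a double bond, and N6-N2 drops to a single bond.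

The forecaster reasoned that this is a four-electron ring opening whose symmetry-allowed twisting motion should be blocked by the bridging carbon. It thought that such an opening would normally be costly. It expected the price to be reduced because the fused small rings should store energy that the product would release. The forecaster argued that the amino group on C9 could feed its lone pair into the centre developing there as the bond stretches, which should stabilise the transition state further. The forecaster concluded that the step would be strongly exothermic, so that the transition state should look like the reactant. It expected the breaking bond to be only moderately stretched there.

Now the calculation, beginning with the breaking bond. The calculation gives a C9-C3 distance of 1.52 Å at the reactant end of the path and a C9-C3 distance of 1.78 Å at the transition state. On this length, the forecast of 2.05 Å for C9-C3 is 0.27 Å longer than the calculated value.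

The next question is how high the saddle point stands. For what comes next, energies are given in electronic energy at ωB97M-V/def2-TZVP//B3LYP-D3(BJ)/def2-SVP in the gas phase, unless something else is named, and a barrier is counted from the minimum at the reactant end of the path. The calculation gives a -56.7 kcal/mol reaction energy in electronic energy between the minima at the two ends of the path at ωB97M-V/def2-TZVP//B3LYP-D3(BJ)/def2-SVP in the gas phase. For the climb it gives a 13.4 kcal/mol barrier in electronic energy above the minimum at the reactant end of the path at ωB97M-V/def2-TZVP//B3LYP-D3(BJ)/def2-SVP in the gas phase. On the barrier, the blind forecast of 18.0 kcal/mol for the barrier in electronic energy above the minimum at the reactant end of the path at ωB97M-V/def2-TZVP//B3LYP-D3(BJ)/def2-SVP in the gas phase lies 4.6 kcal/mol over the calculated value.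

What remains is how far the bonds have come at the saddle point. Here the bond orders are of Wiberg's kind, in the IAO basis and the charges are IAO charges, at B3LYP-D3(BJ)/def2-SVP. The calculation gives a bond order of 0.50 for C9-C3 at the transition state, and C9-C3 has made 47% of its change in bond order. On the position of the transition state, the blind forecast that the transition state would be early does not hold: the saddle point is central.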